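Student: When someone quotes "the barrier" of this cycloaddition, which number do they mean?

Tutor: Start with the structures as drawn. The diene `CO[C:1]1=[CH:2]C[CH:8]=[CH:3]1` is a five-membered ring that carries a methoxy group on C1, an inner carbon of the diene, while C2 and C8 are its ends. The partner `O=C[CH:6]=[CH2:4]` bears an aldehyde group on C6, and C4 is its methylene end. In the product `CO[C:1]1=[CH:3][C@@H:8]2C[C@H:2]1[C@H:6](C=O)[CH2:4]2` the C2-C6 bond forms and the C8-C4 bond forms. C1-C3 rises to a double bond, while C1-C2, C3-C8 and C4-C6 drop to single bonds. The reacting atoms make a ring of six atoms at the saddle point, which is endo, with the enal s-cis.

What would one expect with no computer at hand? The forecaster reasoned that the ring keeps the diene ready to react, so that no conformational price should be paid. It reasoned that the methoxy group should push electrons into the diene and ease the addition. The forecaster judged this pairing of ends to be the less well matched one, and it expected that to take back a part of the help. For the reaction energy it expected a strongly favourable value, since two pi bonds would become two sigma bonds. The forecaster thought the change in the methoxy group's conjugation should cost next to nothing.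

Now an energy is needed, and first its convention: what follows is electronic energy at ωB97M-V/def2-TZVP on geometries from B3LYP-D3(BJ)/def2-SVP in the gas phase wherever nothing else is named, with each barrier counted from the separated molecules. For the saddle point the calculation gives a barrier of 12.5 kcal/mol in electronic energy above the separated molecules at ωB97M-V/def2-TZVP//B3LYP-D3(BJ)/def2-SVP in the gas phase. On that height, the blind forecast of 14.5 kcal/mol for the barrier in electronic energy above the separated molecules at ωB97M-V/def2-TZVP//B3LYP-D3(BJ)/def2-SVP in the gas phase came out 2.0 kcal/mol too high, which counts as a hit. Across the whole step there is a reaction energy in electronic energy between the separate, relaxed molecules of the two sides at ωB97M-V/def2-TZVP//B3LYP-D3(BJ)/def2-SVP in the gas phase that comes to -30.3 kcal/mol. The blind forecast of -31.0 kcal/mol for the reaction energy in electronic energy between the separate, relaxed molecules of the two sides at ωB97M-V/def2-TZVP//B3LYP-D3(BJ)/def2-SVP in the gas phase came out 0.7 kcal/mol too low, which counts as a hit.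

The same saddle point carries other numbers. Take the kind of energy. With vibrations at rest included, one finds a barrier of 14.7 kcal/mol in electronic energy with zero-point energy above the separated molecules at ωB97M-V/def2-TZVP//B3LYP-D3(BJ)/def2-SVP in the gas phase. Next comes a barrier of 13.8 kcal/mol in enthalpy above the separated molecules at ωB97M-V/def2-TZVP//B3LYP-D3(BJ)/def2-SVP in the gas phase. The harmonic treatment yields a barrier of 27.9 kcal/mol in free energy (harmonic, 1 atm) above the separated molecules at ωB97M-V/def2-TZVP//B3LYP-D3(BJ)/def2-SVP in the gas phase. Treating the low modes differently leads to a barrier of 28.1 kcal/mol in free energy (low modes after Grimme, 1 atm) above the separated molecules at ωB97M-V/def2-TZVP//B3LYP-D3(BJ)/def2-SVP in the gas phase. The standard state of a free energy fixes the concentration or pressure at which every species is counted, and for dissolved species the usual choice is one mole per litre. With that choice the computed value is a barrier of 26.2 kcal/mol in free energy (low modes after Grimme, 1 M) above the separated molecules at ωB97M-V/def2-TZVP//B3LYP-D3(BJ)/def2-SVP in the gas phase.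

Then there is the starting point of the count. The two partners can form a complex, and from there the climb is a barrier of 13.6 kcal/mol in electronic energy above the complex of the two partners at ωB97M-V/def2-TZVP//B3LYP-D3(BJ)/def2-SVP in the gas phase. From that same zero the free energy comes out as a barrier of 16.5 kcal/mol in free energy (low modes after Grimme, 1 atm) above the complex of the two partners at ωB97M-V/def2-TZVP//B3LYP-D3(BJ)/def2-SVP in the gas phase.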